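In `[N-:7]=[N+:3]=[O:8].CN(C)C(=O)[CH:9]=[CH2:6]>>CN(C)C(=O)[C@H:9]1[O:8][N:3]=[N:7][CH2:6]1` two bonds have to be made and none comes apart entirely: O8-C9 forms and N7-C6 forms, in the same step. One partner is nitrous oxide, a chain of three atoms joined by double bonds, with N7 at one end under a formal negative charge, N3 in the middle under a formal positive charge, and O8 at the other end. The other partner is an alkene. Its C9 carries one hydrogen and the carbonyl carbon of a dimethylamide group, whose nitrogen bears two methyl groups, and its C6 is a methylene end. In the chain, O8-N3 drops to a single bond, and in the alkene, C9-C6 drops to a single bond. The product is a neutral five-membered ring of O8, N3, N7, C6 and C9, with the formal charges gone. In that ring C9 now bears O8 beside the amide group and is a stereocentre, while N7 now bears C6. In the transition state the reacting atoms form a ring of five atoms, and the carbonyl group on C9 is s-cis: its oxygen lies on the same side of its bond to C9 as the double bond C9-C6.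

Of this reaction's class 32 reactions are computed by us and summarised on a card (the numbers of one class's reactions, counted together); each is, as drawn, a 1,3-dipolar cycloaddition of nitrous oxide to an alkene; these reactions all pair nitrous oxide with N-allylmaleimide, or a monosubstituted or 1,1-disubstituted alkene; the card takes, of each reaction, the path that bonds the substituted carbon of the alkene to the oxygen end of the dipole. A barrier counts from the separated molecules; all energies are electronic, at ωB97M-V/def2-TZVP//B3LYP-D3(BJ)/def2-SVP in the gas phase. On the card the middle eight tenths of the barriers run from 27.0 kcal/mol to 28.4 kcal/mol, around a median of 27.8 kcal/mol. The card's test on itself: each member is left out in turn and given the median of the others; the mean absolute error is 0.6 kcal/mol, and 97% of the estimates lie within two kcal/mol. Made without this reaction, the estimate is 27.8 kcal/mol. The calculation on this reaction itself puts the barrier at 26.7 kcal/mol. Of the card's barriers eight in ten fill a range, and this one lies under its lower end. Estimate and calculation lie 1.1 kcal/mol apart, the estimate too high; on the mean the card errs by 0.6 kcal/mol, so this miss is the larger. At the saddle point, for O8-C9 eight of ten of the card's reactions have 2.11 Å to 2.23 Å, the card estimates 2.12 Å, and the calculation gives 2.13 Å; for N7-C6 eight of ten of the card's reactions have 1.91 Å to 2.01 Å, the card estimates 1.97 Å, and the calculation gives 1.93 Å.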